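`CO[C:8]#[CH:6].C[BH:3]C`

A methoxy group sits on C8 of the alkyne `CO[C:8]#[CH:6]`, and C6, the other end of its triple bond, bears one hydrogen. The borane `C[BH:3]C` has two methyl groups on B3, and H3 is its third substituent. The reaction as drawn is `CO[C:8]#[CH:6].C[BH:3]C>>CO[C:8](=[CH2:6])[B:3](C)C`. The step drawn here, read from left to right, is a hydroboration of an alkyne by a free monomeric borane, boron and hydrogen adding to one side over four centres. Two bonds form and one breaks. C8-B3 forms between the boron and the carbon that carries the oxygen. C6-H3 forms at the terminal carbon, and B3-H3 breaks. C8-C6, a triple bond in the alkyne, drops to a double bond. The product `CO[C:8](=[CH2:6])[B:3](C)C` has C8 bearing the methoxy group and the boron, C6 bearing two hydrogens, the former H3 among them, and B3 bearing three carbon substituents and no hydrogen. Both barriers count from the separated molecules, at B3LYP-D3(BJ)/def2-SVP in the gas phase, with geometries and harmonic frequencies of that level; in this class two molecules meet at the saddle point. A barrier with zero-point energy is the electronic barrier plus the change in the energy that vibrations retain at absolute zero. A correction of +2.2 kcal/mol leads from this step's barrier of 2.0 kcal/mol in electronic energy to 4.2 kcal/mol with zero-point energy. +1.8 kcal/mol is the median correction over 76 of the class's steps, and +0.1 kcal/mol to +2.2 kcal/mol holds four in five of them; the step told here lies at the upper end of that range. The rule to carry over: electronic barrier plus 1.8 kcal/mol gives the barrier with zero-point energy, within 1.7 kcal/mol for at least four in five counted steps. 2.0 kcal/mol plus 1.8 kcal/mol makes 3.8 kcal/mol; computed: 4.2 kcal/mol; the gap, 0.4 kcal/mol, lies inside the margin.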